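Notes to self on the ring closure of `C/[N:2]=[N:9]/[C:5](O)=[CH2:4]` to `C[N:2]1[N:9]=[C:5](O)[CH2:4]1`.

Read the drawing before anything else. N2 carries a methyl group and is doubly bonded to N9. N9 is singly bonded to C5. C5 bears a hydroxyl group and is doubly bonded to C4, which is a terminal methylene end. That gives a chain of four atoms, N2, N9, C5, C4, with alternating double and single bonds, and the two ends of the chain are what meet. In the product a four-membered ring is drawn, the methyl group still on N2 and the hydroxyl group still on C5.

Bond bookkeeping from the drawings: C4-N2 forms. C5-C4 drops to a single bond. C5-N9 rises to a double bond. N9-N2 drops to a single bond. One bond forms and none breaks. At the saddle point the reacting atoms form a ring of four atoms.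

The saddle point and the minima on both sides were optimised at B3LYP-D3(BJ)/def2-SVP, and each of the remaining levels is a single point on those structures. Convention for everything below: energies are given in electronic energy at B3LYP-D3(BJ)/def2-SVP in the gas phase, unless something else is named, and a barrier is counted from the minimum at the reactant end of the path.

Questions to keep open while reading on. How high is the climb for closing this ring? By how much does the number differ once the dispersion term is left out with the basis set kept? What do the two levels with the triple-zeta basis set do to it?

Shifts come before the absolute values, starting with the sibling of the geometry's own level: in electronic energy in the gas phase, the change from B3LYP-D3(BJ)/def2-SVP to B3LYP/def2-SVP//B3LYP-D3(BJ)/def2-SVP moves the barrier, counted from the minimum at the reactant end of the path, by 0.4 kcal/mol, which counts as about the same. Next level in line: in electronic energy in the gas phase, the change from B3LYP-D3(BJ)/def2-SVP to M06-2X/def2-TZVP//B3LYP-D3(BJ)/def2-SVP raises the barrier, counted from the minimum at the reactant end of the path, by 2.6 kcal/mol. For the remaining one, in electronic energy in the gas phase, the change from B3LYP-D3(BJ)/def2-SVP to ωB97M-V/def2-TZVP//B3LYP-D3(BJ)/def2-SVP raises the barrier, counted from the minimum at the reactant end of the path, by 1.1 kcal/mol.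

Now the barriers themselves in that order of levels: keeping the structures of the saddle point and of the minima on both sides as B3LYP-D3(BJ)/def2-SVP gave them, the barrier in electronic energy above the minimum at the reactant end of the path in the gas phase is 38.5 kcal/mol at B3LYP-D3(BJ)/def2-SVP, 38.9 kcal/mol at B3LYP/def2-SVP, 41.1 kcal/mol at M06-2X/def2-TZVP and 39.6 kcal/mol at ωB97M-V/def2-TZVP.

The energy between the two ends of the path gets its own paragraph. The calculation finds a reaction energy in electronic energy between the minima at the two ends of the path at B3LYP-D3(BJ)/def2-SVP in the gas phase that comes to 5.9 kcal/mol. Leaving out the dispersion term, I have a reaction energy in electronic energy between the minima at the two ends of the path at B3LYP/def2-SVP//B3LYP-D3(BJ)/def2-SVP in the gas phase that comes to 6.3 kcal/mol. Then comes a reaction energy in electronic energy between the minima at the two ends of the path at M06-2X/def2-TZVP//B3LYP-D3(BJ)/def2-SVP in the gas phase that comes to 3.1 kcal/mol. To close the set, there is a reaction energy in electronic energy between the minima at the two ends of the path at ωB97M-V/def2-TZVP//B3LYP-D3(BJ)/def2-SVP in the gas phase that comes to 2.4 kcal/mol.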